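`CC[N+:5](=[CH2:9])[O-:7].N#CC[CH:3]=[CH2:8]>>CC[N:5]1[CH2:9][CH2:8][C@H:3](CC#N)[O:7]1`

`C=CC[N+:5](=[CH2:9])[O-:7].N#CC[CH:3]=[CH2:8]>>C=CC[N:5]1[CH2:9][CH2:8][C@@H:3](CC#N)[O:7]1`

The two reactions drawn here belong to one class: read from left to right, each is a 1,3-dipolar cycloaddition of a nitrone to an alkene.

The one change sits on N5 of the nitrone: the ethyl member has an ethyl group there, the allyl member an allyl group. The second molecule is the same in both members, a terminal alkene: C8 is its bare methylene end, and C3, its other alkene carbon, carries a cyanomethyl group. The nitrone is a chain of three atoms: C9, a methylene carbon doubly bonded to N5; N5 itself, with a positive charge; and O7, singly bonded to N5, with a negative charge. In both members two new bonds form, C9-C8 and O7-C3. C9-N5 drops to a single bond, and C8-C3 drops to a single bond. The changed group is attached to N5, which takes on neither new bond but stands directly next to C9 and O7, the two nitrone atoms that do. In the allyl member, the group's own carbon-carbon double bond is untouched in the drawing. Each product is a neutral five-membered ring of N5, C9, C8, C3 and O7, with the ethyl or allyl group on N5 and the cyanomethyl group on C3.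

Both kinds of energy rest on the geometries computed at B3LYP-D3(BJ)/def2-SVP, and the harmonic frequencies are computed there too; gaps of 1.0 kcal/mol or less are left uncalled; for either member a barrier is the height above the separated molecules; the barriers are given at B3LYP-D3(BJ)/def2-SVP, in the gas phase, all of them; a free energy here means 298.15 K and an ideal gas at 1 atm for every molecule; two freely moving molecules have become one body at the saddle point, which trades translation and rotation for vibration, and the free energy counts this trade where the electronic energy does not.

The ethyl member's barrier stands at 4.0 kcal/mol and the allyl member's at 2.8 kcal/mol in electronic energy: the allyl member has the lower barrier, by 1.2 kcal/mol.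

The ethyl member comes to a barrier of 18.4 kcal/mol in free energy, the allyl member to one of 17.5 kcal/mol; at 0.9 kcal/mol apart the two are too close to call.

The change from electronic energy to free energy moves the ethyl member's barrier by +14.4 kcal/mol and the allyl member's by +14.7 kcal/mol: the gap (the allyl member's barrier less the ethyl member's) goes from -1.2 kcal/mol to -0.9 kcal/mol and so moves by 0.3 kcal/mol.

With 211 pairs of 286 reactions of this class counted, a barrier's move has a median size of 14.6 kcal/mol, a gap's move one of 0.5 kcal/mol, and eight of ten gaps move by no more than 0.8 kcal/mol; the order that is called in electronic energy, in 136 pairs, stands in free energy in 116, is turned round in none and is too close to call in 20; this pair is among those counted.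

Turning to a further pair of the class, carry the gap over from electronic energy to free energy unchanged and allow 0.8 kcal/mol, which covers eight cases of ten; a single barrier is another matter: its median move, 14.6 kcal/mol, is at least twice the gap's, 0.5 kcal/mol; these numbers are on the change of the kind of energy alone, not on how true the harmonic treatment is.

The gap of this pair moves by 0.3 kcal/mol, which lies within the 0.8 kcal/mol that covers eight cases of ten; the order of the two is called in electronic energy and too close to call in free energy.

How often such an estimate holds was counted on some computed cases of the class; for further cases it may hold less often.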